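Notes to self. Start at the reactant end of the path, with every bond still as drawn: `C[C:5](/[CH:8]=[N:1]/c1ccncc1)=[N+:7]=[N-:6]>>C[c:5]1[cH:8][n:1](-c2ccncc2)[n:6][n:7]1`. As drawn, from left to right, this step is a ring closure of an alpha-diazoimine to a 1,2,3-triazole.

The reactant, `C[C:5](/[CH:8]=[N:1]/c1ccncc1)=[N+:7]=[N-:6]`, is an open chain with one ring hanging off it. Walk along it from the methyl end. The methyl group sits on C5, and C5 is also bonded to C8 and doubly bonded to N7. N7 is doubly bonded to N6, which ends the chain; as drawn, N7 has the formal positive charge and N6 the formal negative one, and these two nitrogens make up the diazo group. C8 carries one hydrogen and is doubly bonded to N1, the imine nitrogen. N1 carries a pyridine ring, attached through the carbon para to the pyridine nitrogen. That six-membered ring is drawn unchanged on both sides of the arrow. So the two ends of the reacting chain are N1 and N6, with C8, C5 and N7 between them.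

The product, `C[c:5]1[cH:8][n:1](-c2ccncc2)[n:6][n:7]1`, has a five-membered ring with three nitrogens and two carbons. Going round it: C5, C8, N1, N6, N7, and back to C5. N1-N6 forms, and it is the one new bond of the step. Nothing leaves: the product has the same atoms as the reactant, and the formal charges on N6 and N7 are gone as drawn. Written with localised bonds, the ring has a double bond between C5 and C8 and another between N6 and N7. C8-C5, single in the reactant, rises to a double bond. N1-C8 drops to a single bond, and so does C5-N7. N7-N6 is drawn double on both sides.

Now the groups at the reacting atoms in the product. The methyl group stays on C5, the hydrogen stays on C8, and the pyridine ring stays on N1, which is now a ring nitrogen joined to C8 and N6. N6 and N7 carry no substituent on either side of the arrow.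

A bond's progress is the share made of its change in Wiberg bond order from end to end of the path; the energies, electronic, in the gas phase, at B3LYP-D3(BJ)/def2-SVP, count from the minimum at the reactant end of the path. The step has a barrier of 6.9 kcal/mol and a reaction energy of -19.8 kcal/mol. The saddle point has N1-N6 at 2.28 Å (bond order 0.30). 20%: so far the forming bond has come at the saddle point; over 54 steps of the class, computed alike, the median is 20%, and the middle eight tenths run from 16% to 23%: this step lies inside that span. Halved at the median of their reaction energies, -22.4 kcal/mol, these steps show a median of 19% at the saddle points of the more downhill half and of 21% in the other half: in this class the bonds have come less far at the saddle points of the more downhill steps; this step is of the less downhill half. The 87 classes computed alike, cut in three by their median reaction energies: in the most downhill third (-107.9 kcal/mol to -31.5 kcal/mol) the classes' saddle points lie at a median of 27%, in the middle third at 39%, in the third at the uphill end (-9.5 kcal/mol to +39.7 kcal/mol) at 51%; this step's class, at -22.4 kcal/mol, is of the middle third; for related steps textbooks know this direction, the more downhill the earlier the saddle point, as the Hammond postulate.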